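How high is the barrier of this step, and what does its transition state look like: `C[C:4](C)=[CH2:5].N#[C:7]/[C:1](CN)=[N:6]\[H]>>NC[C:1]#[N:6].C[C:4](C)([C:7]#N)[CH3:5]`?

Let us begin with what the forecaster could see, and what not. It had the structures, the list of bonds that change, the level and the medium, and it had no number from the calculation. You can read the same things off the drawing. Partner A is `[H]/[N:6]=[C:1](\[C:7]#N)CN`, which bears C1, H6, N6 and C7, and partner B is `[CH2:5]=[C:4](C)C`, which bears C4 and C5. In partner A, C1 carries the cyano carbon C7 and an aminomethyl group, and C1 is doubly bonded to N6, which bears H6. In partner B, C4 carries two methyl groups and is doubly bonded to the methylene end C5. Two bonds form, C4-C7 and C5-H6. Two bonds break, C7-C1 and H6-N6. C1-N6 is a double bond in partner A and a triple bond in the nitrile product `[N:6]#[C:1]CN`, and C4-C5 drops to a single bond in `C[C:4](C)([CH3:5])[C:7]#N`. The reacting atoms C5, C4, C7, C1, N6 and H6 form a ring of six atoms at the transition state.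

The forecaster reasoned from the bond that must go. It thought that cleaving C7-C1 would mean paying for a full carbon-carbon sigma bond. The forecaster judged the cyano carbon to be a poor migrating group. It reasoned that a linear carbon could not easily bend to bridge two centres. The forecaster argued that the strong nitrile triple bond and the new carbon-carbon bond at C4 would not lower the barrier much. It concluded that the barrier would be that of a thermal group transfer cleaving a carbon-carbon sigma bond with no catalytic help. Poor bridging ability should also leave the forming C4-C7 bond still long at the transition state. H6-N6 should be clearly stretched there, though not yet broken. The forecaster reasoned that bond making and bond breaking would both be about half advanced. It thought the energetics would be nearly balanced, so the transition state should lie centrally along the path.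

Now to the calculation, and to the saddle point itself, which has a single imaginary frequency of 1076i cm-1. Which bonds carry that motion? Of the stretching of the four forming and breaking bonds in the imaginary mode, C5-H6 makes up 52%, and of the stretching of the four forming and breaking bonds in the imaginary mode, H6-N6 makes up 45%. Turn to the two carbon-carbon bonds. Of the stretching of the four forming and breaking bonds in the imaginary mode, C4-C7 makes up 2%, and of the stretching of the four forming and breaking bonds in the imaginary mode, C7-C1 makes up 2%.

Energies come next. The level is M06-2X/def2-TZVP//B3LYP-D3(BJ)/def2-SVP in the gas phase and the energies are given in electronic energy, unless something else is named; a barrier is counted from the complex of the two partners. The cost of reaching the saddle point can be split by partner. The 42.6 kcal/mol of electronic energy to distort partner A, the 30.9 kcal/mol of electronic energy to distort partner B and the electronic interaction energy of -34.3 kcal/mol between them add up to the barrier of 39.2 kcal/mol in electronic energy above the separated molecules at B3LYP-D3(BJ)/def2-SVP in the gas phase. Set the two partners side by side: the electronic distortion energy of partner A at B3LYP-D3(BJ)/def2-SVP in the gas phase, 42.6 kcal/mol, is larger than that of partner B, 30.9 kcal/mol. Which pair of frontier orbitals stands closer? The gap from the HOMO of partner A to the LUMO of partner B at B3LYP-D3(BJ)/def2-SVP, 7.6 eV, is larger than the gap from the HOMO of partner B to the LUMO of partner A at B3LYP-D3(BJ)/def2-SVP, 4.6 eV. The step as a whole comes to a -24.7 kcal/mol reaction energy in electronic energy between the minima at the two ends of the path at M06-2X/def2-TZVP//B3LYP-D3(BJ)/def2-SVP in the gas phase. At this level the step is more downhill than the forecaster's guess of nearly balanced energetics. The height you asked about comes out as a 54.0 kcal/mol barrier in electronic energy above the complex of the two partners at M06-2X/def2-TZVP//B3LYP-D3(BJ)/def2-SVP in the gas phase. The blind forecast of 43.0 kcal/mol for the barrier in electronic energy above the complex of the two partners at M06-2X/def2-TZVP//B3LYP-D3(BJ)/def2-SVP in the gas phase came out 11.0 kcal/mol too low.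

Now walk round the ring. The new carbon-carbon bond comes to rest at a C4-C7 distance of 1.48 Å at the product end of the path, and the optimised structure has a C4-C7 distance of 1.76 Å at the transition state. The forecast of 2.20 Å for C4-C7 came out 0.44 Å too long. On the hydrogen side, the path opens with an H6-N6 distance of 1.03 Å at the reactant end of the path, and the saddle point has an H6-N6 distance of 1.25 Å at the transition state. The forecast of 1.30 Å for H6-N6 came out 0.05 Å too long, which counts as a hit. The remaining two changing bonds complete the geometry, with a C5-H6 distance of 1.34 Å and a C7-C1 distance of 1.63 Å.

What remains is the look of the transition state as a whole. Bond orders are Wiberg bond orders in the IAO basis and charges are IAO charges, at B3LYP-D3(BJ)/def2-SVP. Start with the bonds that form and break. The bond order of C5-H6 at the transition state, 0.42, is smaller than that of C4-C7, 0.64, and the bond order of H6-N6 at the transition state, 0.49, is smaller than that of C7-C1, 0.75. The ring also holds the two bonds whose order shifts, with a bond order of 2.14 for C1-N6 at the transition state and a bond order of 1.22 for C4-C5. How do the bonds move along the path? Along the path the bonds change in one stage. And how far has each one travelled at the saddle point? C4-C7 has made 63% of its change in bond order at the transition state, and C5-H6 has made 43% of its change in bond order. For the two bonds that break, H6-N6 has made 45% of its change in bond order, and C7-C1 has made 27% of its change in bond order. Along the path C7-C1 lags behind C4-C7. Over the whole set, on average the four forming and breaking bonds stand at 45% of their change in bond order at the transition state. The blind forecast that the transition state would be central holds: the transition state is central.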